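A: The forecaster thought of a six-atom ring on seeing `C[CH:8](N)C/[C:7](O)=[CH:4]\[OH:9]`. The enol hydrogen H9 sits on O9, H8 sits on C8, and C8 carries the amino group and a methyl group.

B: And what has to happen, as drawn?

A: O9-H9 breaks and C8-H8 breaks. H9-H8 forms, which gives `[H][H]`. C8-C7 forms, so a small carbon ring closes through the methylene carbon between them. The other product is `C[C:8]1(N)C[C:7]1(O)[CH:4]=[O:9]`, with the aldehyde at C4 and O9.

B: How did the forecaster get from there to a barrier?

A: The forecaster reasoned that two strong bonds to hydrogen would have to be given up before the new bond between the hydrogens could repay anything. It reasoned that closing so small a carbon ring would add to the cost at the saddle point. The amino group on C8 was expected to help as H8 departs, but the forecaster thought that this would only trim the number.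

B: And the position of the transition state?

A: The forecaster reasoned that building a small ring and losing dihydrogen should make the step cost energy. From that it expected a late transition state. The bond from oxygen to hydrogen should then be stretched, and the forecaster pictured the two carbons already closer than a mere contact.

B: Geometry, then. What does the saddle point look like?

A: The reacting atoms do form a ring of six atoms. The calculation gives lengths of 0.89 Å for H9-H8 and 2.44 Å for C8-C7 and 2.02 Å for C8-H8 and 1.46 Å for O9-H9 at the transition state. For reference, the starting minimum has C8-H8 at 1.11 Å at the reactant end of the path and O9-H9 at 0.97 Å.

B: Where does the ring bond end up?

A: The calculation puts C8-C7 at 1.59 Å at the product end of the path, beside H9-H8 at 0.76 Å.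

B: Lengths alone are awkward to compare between bonds of different kinds. Are there bond orders?

A: Yes; the bond orders are of Wiberg's kind, in the IAO basis and the charges are IAO charges, at B3LYP-D3(BJ)/def2-SVP. On that count C8-H8 stands at 84% of its change in bond order at the transition state, and O9-H9 stands at 72% of its change in bond order.

B: And the two forming bonds?

A: H9-H8 stands at 69% of its change in bond order, while C8-C7 stands at 11% of its change in bond order. As for the sequence, H9-H8 is further along than C8-C7 at the transition state.

B: What about the overall measure?

A: On average the four forming and breaking bonds stand at 59% of their change in bond order at the transition state. The calculation also gives a synchronicity of 0.73 at the transition state.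

B: Which way does charge move on the two hydrogens?

A: The calculation finds 0.08 e on H8 at the reactant end of the path and 0.34 e on H9. At the saddle point it finds -0.18 e on H8 at the transition state and 0.13 e on H9, with 0.26 e on C8.

B: What does the reaction coordinate itself consist of?

A: The calculation gives a single imaginary frequency of 606i cm-1. Within that mode, of the stretching of the four forming and breaking bonds in the imaginary mode, C8-H8 makes up 55%, and of the stretching of the four forming and breaking bonds in the imaginary mode, O9-H9 makes up 37%.

B: And the carbon pair?

A: Of the stretching of the four forming and breaking bonds in the imaginary mode, C8-C7 makes up 0%.

B: Now the energies. On what footing?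

A: From here on, energies are given in electronic energy at ωB97M-V/def2-TZVP//B3LYP-D3(BJ)/def2-SVP in the gas phase, unless something else is named, and a barrier is counted from the minimum at the reactant end of the path. The calculation gives a barrier of 66.4 kcal/mol in electronic energy above the minimum at the reactant end of the path at ωB97M-V/def2-TZVP//B3LYP-D3(BJ)/def2-SVP in the gas phase.

B: And across the whole step?

A: It gives a reaction energy of 27.5 kcal/mol in electronic energy between the minima at the two ends of the path at ωB97M-V/def2-TZVP//B3LYP-D3(BJ)/def2-SVP in the gas phase.

B: Then item by item. The barrier?

A: On the barrier: the blind forecast of 78.0 kcal/mol for the barrier in electronic energy above the minimum at the reactant end of the path at ωB97M-V/def2-TZVP//B3LYP-D3(BJ)/def2-SVP in the gas phase came out 11.6 kcal/mol too high.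

B: The ring-closing distance?

A: On C8-C7: the blind forecast of 2.05 Å for C8-C7 at the transition state came out 0.39 Å too short.

B: The bond from oxygen to hydrogen?

A: On O9-H9: the forecast of 1.30 Å for O9-H9 came out 0.16 Å too short.

B: And the position along the path?

A: On the position: the blind forecast that the transition state would be late does not hold: this is a central transition state.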